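`N#Cc1cccc(-c2cnc[c:8]([N:4]=[N+:1]=[N-:2])[n:5]2)c1`

Notes to self on this ring closure. The azide group hangs on C8 of a pyrazine ring through N4, with N1 in the middle and N2 at the free end. The ring nitrogen N5 is bonded directly to C8. On the other side of N5 sits the ring carbon that carries a cyanophenyl group. The reaction as drawn: `N#Cc1cccc(-c2cnc[c:8]([N:4]=[N+:1]=[N-:2])[n:5]2)c1>>N#Cc1cccc(-c2cnc[c:8]3[n:4][n:1][n:2][n:5]23)c1`.

As drawn, from left to right, this step is an azide-tetrazole ring closure.

As drawn, N5-N2 forms and no bond breaks. The product has a new five-membered ring fused to the pyrazine.

From the structures one would expect the azide to bend away from linearity in a tight cyclic transition state, and that bending should be the main cost of the barrier. The forecaster reasoned that the second ring nitrogen pulls density from N5. It reasoned that the cyano-bearing aryl group on the neighbouring carbon also weakens N5 as a donor. Both effects should raise the barrier slightly. For the energy balance, the forecaster argued that the new ring and the loss of the azide linkage favour the closed form. The same two effects should push back toward the azide. The step should then be nearly thermoneutral, a little downhill.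

Now the height of the climb. Unless the sentence names something else, read every energy as electronic energy at ωB97M-V/def2-TZVP on geometries from B3LYP-D3(BJ)/def2-SVP in the gas phase and every barrier as measured from the reactant at its lowest located minimum. For this saddle point the calculation gives a barrier of 21.0 kcal/mol at ωB97M-V/def2-TZVP//B3LYP-D3(BJ)/def2-SVP in the gas phase, in electronic energy, above the reactant at its lowest located minimum. The blind forecast of 24.0 kcal/mol for the barrier in electronic energy above the reactant at its lowest located minimum at ωB97M-V/def2-TZVP//B3LYP-D3(BJ)/def2-SVP in the gas phase came out 3.0 kcal/mol too high.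

The count can also start from another point, which gives a barrier of 21.1 kcal/mol at ωB97M-V/def2-TZVP//B3LYP-D3(BJ)/def2-SVP in the gas phase, in electronic energy, above the minimum at the reactant end of the path.

Next question: how much does the level of theory move this number? Keeping the structures of the saddle point and of the minima on both sides as B3LYP-D3(BJ)/def2-SVP gave them, the barrier in electronic energy above the reactant at its lowest located minimum in the gas phase is 22.0 kcal/mol at B3LYP-D3(BJ)/def2-SVP, 22.2 kcal/mol at PBE0-D3(BJ)/def2-SVP, 22.8 kcal/mol at ωB97X-D/def2-TZVP and 21.0 kcal/mol at ωB97M-V/def2-TZVP. With B3LYP-D3(BJ)/def2-SVP as the reference, PBE0-D3(BJ)/def2-SVP//B3LYP-D3(BJ)/def2-SVP moves the barrier, counted from the reactant at its lowest located minimum, by no more than 0.2 kcal/mol, in electronic energy in the gas phase: the two values count as about the same. With B3LYP-D3(BJ)/def2-SVP as the reference, ωB97X-D/def2-TZVP//B3LYP-D3(BJ)/def2-SVP moves the barrier, counted from the reactant at its lowest located minimum, by no more than 0.8 kcal/mol, in electronic energy in the gas phase: the two values count as about the same.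

Last, where the step leads. The ring closure ends at a -1.1 kcal/mol reaction energy at ωB97M-V/def2-TZVP//B3LYP-D3(BJ)/def2-SVP in the gas phase, in electronic energy, between the reactant and the product, each at its lowest located minimum. The blind forecast of -1.0 kcal/mol for the reaction energy in electronic energy between the reactant and the product, each at its lowest located minimum at ωB97M-V/def2-TZVP//B3LYP-D3(BJ)/def2-SVP in the gas phase came out 0.1 kcal/mol too high, which counts as a hit. The path itself carries a -1.0 kcal/mol reaction energy at ωB97M-V/def2-TZVP//B3LYP-D3(BJ)/def2-SVP in the gas phase, in electronic energy, between the minima at the two ends of the path. The same path also carries a 5.1 kcal/mol reaction energy at B3LYP-D3(BJ)/def2-SVP in the gas phase, in electronic energy, between the minima at the two ends of the path.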